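`[N-:6]=[N+:1]=[O:4].COC(OC)/[CH:5]=[CH:9]/C>>COC(OC)[C@@H:5]1[N:6]=[N:1][O:4][C@H:9]1C`

`[N-:6]=[N+:1]=[O:4].C/[CH:9]=[CH:5]/CC#N>>C[C@@H:9]1[O:4][N:1]=[N:6][C@H:5]1CC#N`

The two reactions shown share their class: either one, taken from left to right as drawn, is a 1,3-dipolar cycloaddition of nitrous oxide to an alkene.

Same in both members: nitrous oxide, a chain of three atoms N6, N1, O4 with a formal minus on N6 and a formal plus on N1, and an alkene whose double bond joins C5 and C9, with a methyl group on C9. Each left-hand side is these two separate molecules. Each right-hand side is one uncharged molecule, a five-membered ring running C5, N6, N1, O4, C9 and back to C5. New on the right, for both members: the O4-C9 bond and the N6-C5 bond. On the bonds already there, O4-N1 drops to a single bond and C9-C5 drops to a single bond. The formal charges on N6 and N1 are gone too.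

The one group that changes is the substituent on C5. In the dimethoxymethyl member it is a carbon carrying two methoxy groups and a hydrogen, bonded straight to C5. In the cyanomethyl member it is a methylene carrying a cyano group, also bonded straight to C5. On the left that group stands on an alkene carbon, on the right on the ring carbon bonded to N6: on both sides, on an atom whose bonds change, and next to C9, the carbon that takes O4.

The structures of reactants and products were optimised once, at B3LYP-D3(BJ)/def2-SVP, and both levels use them; either member's reaction energy is a difference between the separate, relaxed molecules of the two sides: right-hand side less left-hand side; neither the kind of energy nor the medium changes: each number is an electronic reaction energy in the gas phase; lower means more negative or less positive, and a lower member is named only where the two differ by more than 1.0 kcal/mol.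

For the reaction energy at M06-2X/def2-TZVP the calculation returns -11.9 kcal/mol for the dimethoxymethyl member and -10.3 kcal/mol for the cyanomethyl member; the difference comes to 1.6 kcal/mol, and the lower value belongs to the dimethoxymethyl member.

At ωB97M-V/def2-TZVP the dimethoxymethyl member shows a reaction energy of -14.4 kcal/mol, the cyanomethyl member one of -12.6 kcal/mol; the difference comes to 1.8 kcal/mol, and the lower value belongs to the dimethoxymethyl member.

Run the cyanomethyl member's reaction forwards and the dimethoxymethyl member's backwards, on paper: the energy of that exchange is the cyanomethyl member's reaction energy less the dimethoxymethyl member's.

From M06-2X/def2-TZVP to ωB97M-V/def2-TZVP, -2.5 kcal/mol is the shift of the dimethoxymethyl member's reaction energy and -2.3 kcal/mol that of the cyanomethyl member's; the difference reads +1.6 kcal/mol at M06-2X/def2-TZVP and +1.8 kcal/mol at ωB97M-V/def2-TZVP and so changes by 0.2 kcal/mol.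

From 216 reactions of this class 245 pairs were formed and counted: 0.2 kcal/mol is the median size of a difference's change, 2.2 kcal/mol that of a reaction energy's shift; in eight pairs out of ten the change is 0.5 kcal/mol or less; for the 173 pairs that can be ranked at M06-2X/def2-TZVP, the ranking at ωB97M-V/def2-TZVP is the same in 167, reversed in none and too close to call in 6; the pairs counted for the class include this pair.

On a further pair from this class, take the difference as it stands at M06-2X/def2-TZVP and use that value at ωB97M-V/def2-TZVP: eight pairs out of ten stay within 0.5 kcal/mol; in 167 of the 173 ranked pairs the lower member stays the same; one reaction energy alone shifts by 2.2 kcal/mol in the median, at least double the 0.2 kcal/mol of a difference; agreement between the two settings is counted; the accuracy of either level is a separate matter.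

The rule, applied to this pair, misses by 0.2 kcal/mol, within the 0.5 kcal/mol allowed; the dimethoxymethyl member stays the lower member, at M06-2X/def2-TZVP and at ωB97M-V/def2-TZVP.

How often such an estimate holds was counted on some computed cases of the class; for further cases it may hold less often.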